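On seeing `CC(C)[C:5]#[N+:3][O-:4].CC(=O)[C:6]#[CH:9]>>CC(=O)[c:6]1[o:4][n:3][c:5](C(C)C)[cH:9]1`, the forecaster thought about the acetyl group. The step drawn here, read from left to right, is a 1,3-dipolar cycloaddition of a nitrile oxide to an alkyne. Partner A is `CC(C)[C:5]#[N+:3][O-:4]`, which bears N3, O4 and C5, and partner B is `[CH:9]#[C:6]C(C)=O`, which bears C6 and C9. Read off the drawing, the isopropyl group sits on C5 and the acetyl group on C6, while C9 carries one hydrogen. Two bonds form, C5-C9 and O4-C6. The product holds a five-membered ring with nitrogen and oxygen side by side.

How high should the climb be, counted from the complex of the two partners? The forecaster reasoned that the acetyl group would lower the frontier orbital of the alkyne. That should speed the step compared with a plain alkyne. The isopropyl group on the other partner was expected to donate only mildly. The forecaster concluded that the barrier should lie somewhat below that of a plain alkyne. It guessed a single figure for the climb.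

Where should the two new bonds stand at the saddle point? The forecaster expected both contacts to be drawn out, with the carbon-carbon contact the shorter of the pair. It reasoned that oxygen would hang back because of its electronegativity. It also argued that the acetyl group would polarize the alkyne, but mistook C6 for the electrophilic site, which in this alkyne is the terminal carbon, C9. On the forecaster's reasoning, O4-C6 should be left waiting until C5-C9 had progressed further. For each bond the forecaster guessed one distance.

How early or late should the saddle point lie? Both distances should remain far from the lengths of finished bonds. The alkyne should be only slightly bent at that point. The forecaster reasoned that an exothermic ring closure would point the same way. It concluded that the transition state should be early.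

Now the height of the climb in the calculation. Here the level is ωB97M-V/def2-TZVP//B3LYP-D3(BJ)/def2-SVP in the gas phase, energies are told in electronic energy and a barrier is measured from the complex of the two partners, save where something else is named. Keeping the structures of the saddle point and of the minima on both sides as B3LYP-D3(BJ)/def2-SVP gave them, the barrier in electronic energy above the complex of the two partners in the gas phase is 14.8 kcal/mol at B3LYP-D3(BJ)/def2-SVP, 19.1 kcal/mol at M06-2X/def2-TZVP, 18.3 kcal/mol at ωB97X-D/6-311+G(d,p), 18.4 kcal/mol at ωB97X-D/def2-TZVP and 17.4 kcal/mol at ωB97M-V/def2-TZVP. The blind forecast of 13.0 kcal/mol for the barrier in electronic energy above the complex of the two partners at ωB97M-V/def2-TZVP//B3LYP-D3(BJ)/def2-SVP in the gas phase proved 4.4 kcal/mol too low. For the step as a whole, the calculation has a -81.1 kcal/mol reaction energy between the minima at the two ends of the path, in electronic energy at ωB97M-V/def2-TZVP//B3LYP-D3(BJ)/def2-SVP in the gas phase.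

What does the saddle point look like? The computed structure has a single imaginary frequency of 403i cm-1, and the path runs in one stage. The ring of five reacting atoms is open at two places, and each of these gaps can be taken in turn.

Start with the contact between the two carbons. The optimised structure has C5-C9 measuring 2.15 Å at the transition state. The forecast of 2.20 Å for C5-C9 proved 0.05 Å too long, which counts as a hit.

Then comes the contact from oxygen to carbon. The same structure has O4-C6 measuring 2.48 Å. On the oxygen side, the forecast of 2.45 Å for O4-C6 proved 0.03 Å too short, which counts as a hit.

What do these gaps close to? The finished ring has C5-C9 measuring 1.43 Å at the product end of the path and O4-C6 measuring 1.35 Å.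

How much bonding already spans the two gaps? Charges are IAO charges and bond orders are Wiberg bond orders in the IAO basis, at B3LYP-D3(BJ)/def2-SVP. The saddle point shows a C5-C9 bond order of 0.29 at the transition state and an O4-C6 bond order of 0.15. Inside the two partners, the calculation has an N3-O4 bond order of 1.43, a C5-N3 bond order of 2.12 and a C9-C6 bond order of 2.57. As for the sequence, along the path C5-C9 changes before O4-C6. The motion across the saddle point divides as well: C5-C9 makes up 77% of the stretching of the two forming bonds in the imaginary mode, and O4-C6 makes up 23% of the stretching of the two forming bonds in the imaginary mode.

How much charge has crossed from one molecule to the other? Partner A has given up 0.07 e of charge at the transition state, and partner B has taken up 0.07 e of charge at the transition state. Atom by atom, the calculation sets C5 with a charge of 0.00 e at the reactant end of the path beside C5 with a charge of 0.04 e at the transition state. On the alkyne, the terminal atom offers C9 with a charge of -0.17 e at the reactant end of the path beside C9 with a charge of -0.21 e at the transition state.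

Which frontier pair stands nearer in energy? One pairing joins the HOMO of partner A at -6.8 eV at B3LYP-D3(BJ)/def2-SVP and the LUMO of partner B at -1.8 eV at B3LYP-D3(BJ)/def2-SVP. The opposite pairing joins the HOMO of partner B at -7.4 eV at B3LYP-D3(BJ)/def2-SVP and the LUMO of partner A at 0.6 eV at B3LYP-D3(BJ)/def2-SVP. The gap from the HOMO of partner A to the LUMO of partner B at B3LYP-D3(BJ)/def2-SVP, 5.0 eV, is smaller than the gap from the HOMO of partner B to the LUMO of partner A at B3LYP-D3(BJ)/def2-SVP, 8.0 eV.

The last question is how far along the path the saddle point stands. C5-C9 stands at 23% of its change in bond order at the transition state, and O4-C6 stands at 13% of its change in bond order. The two forming bonds have made 18% of their change in bond order on average. The blind forecast that the transition state would be early holds: this is an early transition state.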